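How far along its path does the saddle point of this step lie, and does that place go with the reaction energy and with the step's class?

At the reactant end of the path, where no bond has started to change, two separate molecules stand, and the reaction as drawn is `[cH:8]1[cH:1][n:11][n:2][cH:3][n:5]1.CCC[CH:4]=[CH2:7]>>CCC[C@@H:4]1[C@@H:3]2[N:2]=[N:11][C@@H:1]([CH:8]=[N:5]2)[CH2:7]1`. As drawn, from left to right, this step is a Diels-Alder reaction of an azine with an alkene.

The azine is a six-membered ring of three carbons and three nitrogens, and each of its carbons carries one hydrogen. Going round the ring, the atoms run C1, N11, N2, C3, N5, C8 and back to C1. N11 and N2 are neighbours, while N5 stands apart from them. C3 lies between N2 and N5, so it has two nitrogen neighbours; C1 lies between N11 and C8, so it has one nitrogen neighbour and one carbon neighbour. The alkene is a chain of five carbons with its double bond at one end: C7 is the methylene end, with two hydrogens, and C4 carries one hydrogen and a propyl group.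

Two bonds form between the molecules, C1-C7 and C3-C4. The methylene end thus joins C1, and the propyl-bearing carbon joins C3, the ring carbon between the two nitrogens. No bond is lost outright; the remaining changes are changes of order. C7-C4 drops to a single bond. In the ring, C1-N11, N2-C3, C8-C1 and C3-N5 each drop to a single bond, while N11-N2 and C8-N5 each rise to a double bond.

In the product, C1 and C3 are bridgeheads, each still with its hydrogen, and three bridges of two atoms link them. One bridge is N2 and N11, joined by a double bond. The second is N5 and C8, also joined by a double bond, with C8 still carrying its hydrogen. The third is C4 and C7, joined by a single bond. Among C1, C3, C4 and C7, the propyl group on C4 is the one substituent; the remaining outside positions on these atoms hold hydrogen.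

Counted from the complex of the two partners, the energies are electronic, at B3LYP-D3(BJ)/def2-SVP in the gas phase; how far a bond has come is measured by the share made of its change in Wiberg bond order from end to end of the path. This step's barrier is 21.0 kcal/mol and its reaction energy -11.1 kcal/mol. At the saddle point C1-C7 measures 2.12 Å (bond order 0.41) and C3-C4 measures 2.16 Å (bond order 0.38). At the saddle point the two forming bonds have come 42% of their way on the mean; its class, 210 steps computed alike, has a median of 42%, with eight of ten from 39% to 44%: this step lies inside that span. Cut in two at their median reaction energy, -7.0 kcal/mol, these steps part so: the more downhill half has its saddle points at a median of 41%, the other half at 43%: in this class the bonds have come less far at the saddle points of the more downhill steps; this step is of the more downhill half. Over 87 classes computed alike the classes' saddle points lie at a median of 27% in the most downhill third of the classes, by their median reaction energies (-107.9 kcal/mol to -31.5 kcal/mol), of 39% in the middle third and of 51% in the third at the uphill end (-9.5 kcal/mol to +39.7 kcal/mol); this step's class, at -7.0 kcal/mol, stands in the last third; for related steps textbooks know this direction, the more downhill the earlier the saddle point, as the Hammond postulate. Eight of ten or more of the steps of this step's class keep within 3 points of its median; allow for as much on a next step of the class; less far the more downhill that next step is. At the more reliable ωB97M-V/def2-TZVP the median reaction energy for this step's class would be about -13 kcal/mol in place of -7.0 kcal/mol.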